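Which bonds have to be made and broken in `C[Si](C)(C)[CH:1]=[N+:6]=[N-:9].COC(=O)[C:5]#[C:3]C(F)(F)F>>COC(=O)[C:5]1=[C:3](C(F)(F)F)[C@H:1]([Si](C)(C)C)[N:6]=[N:9]1`? The step drawn here, read from left to right, is a 1,3-dipolar cycloaddition of a diazo compound to an alkyne. Two bonds form: C1-C3 and N9-C5. Is any bond cut outright? None is: every atom of both molecules stays in the one product. C1-N6 drops to a single bond, and C3-C5, the triple bond of the alkyne, drops to a double bond. N6-N9 is drawn as a double bond on both sides of the arrow.

What are the two molecules? Take `C[Si](C)(C)[CH:1]=[N+:6]=[N-:9]` to begin with. It is trimethylsilyldiazomethane, with the chain C1, N6, N9 as its reacting part. C1 carries one hydrogen and a silicon atom with three methyl groups. N6 bears a formal plus charge, and N9, at the end of the chain, a formal minus charge. The second molecule, `COC(=O)[C:5]#[C:3]C(F)(F)F`, is an alkyne with its triple bond between C3 and C5. What sits on those two carbons? C5 carries the methyl ester group, joined through the carbonyl carbon, and C3 carries the trifluoromethyl group.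

Which end of the chain goes to which carbon? As drawn, C1 joins C3, the carbon with the trifluoromethyl group, and N9 joins C5, the carbon with the ester. At the saddle point the reacting atoms C1, N6, N9, C5 and C3 form a ring of five atoms.

What is new in the product, `COC(=O)[C:5]1=[C:3](C(F)(F)F)[C@H:1]([Si](C)(C)C)[N:6]=[N:9]1`? It has a five-membered ring of three carbons and two nitrogens, and both formal charges are gone. C1 is now a stereocentre that bears its hydrogen and the trimethylsilyl group, between C3 and N6. C3 bears the trifluoromethyl group, and C5 bears the ester group and N9.

Electronic energies in the gas phase, barriers from the complex of the two partners; both levels on geometries from B3LYP-D3(BJ)/def2-SVP. At B3LYP-D3(BJ)/def2-SVP the saddle point lies 0.2 kcal/mol below the separated molecules and above the complex to which they first bind, 10.8 kcal/mol below them: the barriers here count from that complex. The depth of the complex is no sharp number here: in a double-zeta basis close partners borrow each other's basis functions, and that lowers both the complex and the transition state by a few kcal/mol against the separated molecules. 10.6 kcal/mol at B3LYP-D3(BJ)/def2-SVP, 11.9 kcal/mol at ωB97M-V/def2-TZVP: this step's barrier moves by +1.3 kcal/mol between the two. For that change the class's median is +1.9 kcal/mol over 248 steps computed alike; eight of ten lie between +0.7 kcal/mol and +3.3 kcal/mol; this step lies inside that span. For a next step of this class computed alike: add the class's median to the barrier at B3LYP-D3(BJ)/def2-SVP and allow for 1.4 kcal/mol: in eight of ten or more of these steps the sum lay that near the barrier at ωB97M-V/def2-TZVP. Held against this step: the sum, 12.5 kcal/mol, lies 0.6 kcal/mol from the barrier at ωB97M-V/def2-TZVP, 11.9 kcal/mol: inside the allowance; without the median added the miss is 1.3 kcal/mol; this step is not among the 248 steps counted.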